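I have the step in front of me: `C/[C:5](=[CH:7]/[CH:3]=[N:2]/C(F)(F)F)[O:9][SiH:1](C)C>>C[C:5](/[CH:7]=[CH:3]\[N:2](C(F)(F)F)[SiH:1](C)C)=[O:9]`.

N2-Si1 has to form and O9-Si1 has to break. That is one bond made and one bond broken, both at Si1. The silicon carries one hydrogen and two methyl groups, and it keeps them. It has to pass between the two ends of the chain O9, C5, C7, C3, N2. The chain itself has to reshuffle. C3-C7 rises to a double bond. C5-O9 rises to a double bond. N2-C3 drops to a single bond. C7-C5 drops to a single bond. N2 keeps its trifluoromethyl group and C5 keeps its methyl group. The step drawn here, read from left to right, is a 1,5-shift of a silyl group from oxygen to nitrogen.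

I take the saddle point and the minima on both sides as optimised at B3LYP-D3(BJ)/def2-SVP in the gas phase. Every other level is a single point on those geometries. Two questions are open. What does going to each other level do to the barrier? And how high is the barrier at each level?

I fix my terms: unless something else is named, an energy here is an electronic energy at B3LYP-D3(BJ)/def2-SVP in the gas phase, and a barrier is counted from the reactant at its lowest located minimum.

Now the other levels, one at a time. I start with the one that has neither the dispersion term nor the same basis set. Set against B3LYP-D3(BJ)/def2-SVP, B3LYP/6-31G(d)//B3LYP-D3(BJ)/def2-SVP raises the barrier, counted from the reactant at its lowest located minimum, by 1.1 kcal/mol, both in electronic energy in the gas phase. Next I return to the basis set of the geometry and ask about the dispersion term alone. At B3LYP-D3(BJ)/def2-SVP, in electronic energy, the D3(BJ) dispersion term lowers the barrier, counted from the reactant at its lowest located minimum, by 1.2 kcal/mol. Then comes another functional, with the earlier basis set again. Set against B3LYP-D3(BJ)/def2-SVP, M06-2X/6-31G(d)//B3LYP-D3(BJ)/def2-SVP moves the barrier, counted from the reactant at its lowest located minimum, by 0.7 kcal/mol, which counts as about the same, both in electronic energy in the gas phase. Then I pair that same functional with a different basis set. Set against B3LYP-D3(BJ)/def2-SVP, M06-2X/def2-TZVP//B3LYP-D3(BJ)/def2-SVP raises the barrier, counted from the reactant at its lowest located minimum, by 1.2 kcal/mol, both in electronic energy in the gas phase. I end with a third functional and its own basis set. Set against B3LYP-D3(BJ)/def2-SVP, ωB97X-D/6-311+G(d,p)//B3LYP-D3(BJ)/def2-SVP raises the barrier, counted from the reactant at its lowest located minimum, by 1.6 kcal/mol, both in electronic energy in the gas phase.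

That settles the shifts. Now the barriers themselves, in the same order of levels. With the saddle point and the minima on both sides kept as optimised at B3LYP-D3(BJ)/def2-SVP, the barrier in electronic energy above the reactant at its lowest located minimum in the gas phase comes to 8.5 kcal/mol at B3LYP-D3(BJ)/def2-SVP, 9.6 kcal/mol at B3LYP/6-31G(d), 9.7 kcal/mol at B3LYP/def2-SVP, 7.8 kcal/mol at M06-2X/6-31G(d), 9.7 kcal/mol at M06-2X/def2-TZVP and 10.1 kcal/mol at ωB97X-D/6-311+G(d,p).

I turn to the two ends of the step. What lies between reactant and product at each level? I keep my order. For the level of the geometry the calculation has a 2.1 kcal/mol reaction energy in electronic energy between the separate, relaxed molecules of the two sides at B3LYP-D3(BJ)/def2-SVP in the gas phase. The next two entries are a 4.3 kcal/mol reaction energy in electronic energy between the separate, relaxed molecules of the two sides at B3LYP/6-31G(d)//B3LYP-D3(BJ)/def2-SVP in the gas phase and a 4.1 kcal/mol reaction energy in electronic energy between the separate, relaxed molecules of the two sides at B3LYP/def2-SVP//B3LYP-D3(BJ)/def2-SVP in the gas phase. After them I note a 1.0 kcal/mol reaction energy in electronic energy between the separate, relaxed molecules of the two sides at M06-2X/6-31G(d)//B3LYP-D3(BJ)/def2-SVP in the gas phase and a 3.0 kcal/mol reaction energy in electronic energy between the separate, relaxed molecules of the two sides at M06-2X/def2-TZVP//B3LYP-D3(BJ)/def2-SVP in the gas phase. I close with a 1.4 kcal/mol reaction energy in electronic energy between the separate, relaxed molecules of the two sides at ωB97X-D/6-311+G(d,p)//B3LYP-D3(BJ)/def2-SVP in the gas phase.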